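`O=[C:1]=[CH:8]Br.BrC=[C:9]=[O:3]`

Each reacting molecule carries one bromine and one hydrogen on a terminal carbon, and no other group: in one molecule they sit on C8, in the other on the unlabelled carbon next to C9. Both molecules are bromoketene, `O=C=CBr`, and only the labels tell them apart.

In one copy, `O=[C:1]=[CH:8]Br`, C1 is the central ketene carbon, double-bonded to its unlabelled oxygen and to C8, the carbon with the bromine. In the other copy, `BrC=[C:9]=[O:3]`, C9 is the central ketene carbon, double-bonded to O3 and to the unlabelled carbon with the bromine. So one copy reacts across its carbon-carbon double bond and the other across its carbon-oxygen double bond.

The whole change as drawn is `O=[C:1]=[CH:8]Br.BrC=[C:9]=[O:3]>>O=[C:1]1[C@H:8](Br)/[C:9](=C/Br)[O:3]1`. The new bonds C8-C9 and C1-O3 form, and in the same step C8-C1 drops to a single bond and C9-O3 drops to a single bond.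

The product is `O=C1O/C(=C\Br)[C@H]1Br`. It holds a four-membered ring of three carbons and one oxygen.

Going round that ring, the atoms run C1, C8, C9, O3 and back to C1. C1 keeps its unlabelled oxygen as a ring carbonyl, and O3 is the ring oxygen between C1 and C9. C8 keeps its bromine and its hydrogen, and it is now a ring carbon with four single bonds, drawn as a stereocentre. C9 keeps its double bond to the unlabelled carbon, which stands outside the ring and still bears its bromine and hydrogen. One bromine therefore ends up on the ring, the other on the exocyclic double bond.

For this reaction's class there is a card, counted over 47 reactions that we computed ourselves; as drawn, each is a [2+2] cycloaddition of two ketenes to a 4-alkylidene beta-lactone (the diketene type), and each has a path that joins its two ends; all of them pair two ketenes with at most one group each, and have a halogen as their varied group. The level is ωB97M-V/def2-TZVP//B3LYP-D3(BJ)/def2-SVP in the gas phase, the energies are electronic, and a barrier counts from the separated molecules. On the card the middle eight tenths of the barriers run from 9.3 kcal/mol to 18.6 kcal/mol, around a median of 13.7 kcal/mol. How far such an estimate carries, the members show: left out in turn and given the median of the others, they are missed by 2.9 kcal/mol on the mean; for 40% of them the estimate lies within two kcal/mol. Left out in its turn, this reaction is given 13.6 kcal/mol. The calculation gives a barrier of 14.3 kcal/mol. That lies inside the span of the card's middle eight tenths. The estimate missed by 0.7 kcal/mol, too low; that is smaller than the card's mean error of 2.9 kcal/mol. At the saddle point, for C8-C9 the card's middle eight tenths run from 1.64 Å to 1.92 Å, the card's estimate is 1.79 Å, the calculated length 1.76 Å; for C1-O3 the card's middle eight tenths run from 2.35 Å to 2.60 Å, the card's estimate is 2.44 Å, the calculated length 2.61 Å. The saddle point is early, judged by how far the bond changes have come.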